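Look first at what sits on the reacting atoms. In the ring compound `O=C1CC[N+:9](=[CH2:1])[N-:6]1`, the methylene end C1 is double-bonded to the positively charged ring nitrogen N9. N9 is joined to N6, which bears the formal negative charge and stands next to the ring's carbonyl group. The alkyne `Clc1cccc([C:2]#[CH:7])c1` has a hydrogen on its terminal carbon C7 and a 3-chlorophenyl group on C2. The second alkyne, `Fc1c(F)c(F)c([C:2]#[CH:7])c(F)c1F`, has a hydrogen on C7 and a pentafluorophenyl group on C2. Nothing else differs between the two reactions.

What happens to these atoms? The reaction as drawn is `O=C1CC[N+:9](=[CH2:1])[N-:6]1.Clc1cccc([C:2]#[CH:7])c1>>O=C1CC[N:9]2[CH2:1][CH:7]=[C:2](c3cccc(Cl)c3)[N:6]12`. Two bonds form, C1-C7 and N6-C2, and the varied group stands directly on C2, an atom that gains a bond. The pentafluorophenyl reaction is drawn alike.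

What should such a change do to the barrier? The forecaster reasoned that this reaction would be governed by how easily the alkyne accepts electron density. It reasoned that a more electron-poor alkyne should have a lower empty orbital and a lower barrier. The forecaster thought that five fluorines would pull harder on the ring and on C2 than a single meta chlorine. It expected the pentafluorophenyl member to have the lower barrier, and it guessed a size for the gap.

What follows is electronic energy at ωB97M-V/def2-TZVP on geometries from B3LYP-D3(BJ)/def2-SVP in the gas phase, with each barrier counted from the separated molecules, wherever nothing else is named. On the order of the two members, the blind forecast that the pentafluorophenyl member would have the lower barrier holds: the barrier in electronic energy above the separated molecules at ωB97M-V/def2-TZVP//B3LYP-D3(BJ)/def2-SVP in the gas phase for the 3-chlorophenyl member, 8.8 kcal/mol, is higher than that for the pentafluorophenyl member, 4.8 kcal/mol. In the calculation, the barrier in electronic energy above the separated molecules at ωB97M-V/def2-TZVP//B3LYP-D3(BJ)/def2-SVP in the gas phase of the 3-chlorophenyl member lies 4.0 kcal/mol above that of the pentafluorophenyl member. As for the size of that gap, the blind forecast of 2.5 kcal/mol for the gap by which the pentafluorophenyl member would lie below the other, both barriers taken in electronic energy above the separated molecules at ωB97M-V/def2-TZVP//B3LYP-D3(BJ)/def2-SVP in the gas phase, came out 1.5 kcal/mol too small, which counts as a hit.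

How do the two transition states compare? Charges are IAO charges and bond orders are Wiberg bond orders in the IAO basis, at B3LYP-D3(BJ)/def2-SVP. The transition state is early in both members. The varied group stands on C2. The bond to ask about now is N6-C2, set beside C1-C7 in each member. At the transition state of the 3-chlorophenyl member, N6-C2 is less advanced than C1-C7, and at the transition state of the pentafluorophenyl member, N6-C2 is less advanced than C1-C7.

What of the distances and charges at the reacting atoms? The two members are about the same in the C1-C7 distance, the N6-C2 distance, the charge on C1, the charge on N6 and the charge on C2, all at the transition state. That leaves C7, the terminal carbon of the alkyne: the charge on C7 at the transition state of the pentafluorophenyl member, -0.22 e, is more positive than that at the transition state of the 3-chlorophenyl member, -0.25 e.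

Where does the step end? The products are `O=C1CCN2CC=C(c3cccc(Cl)c3)N12` and `O=C1CCN2CC=C(c3c(F)c(F)c(F)c(F)c3F)N12`. The reaction energy in electronic energy between the separate, relaxed molecules of the two sides at ωB97M-V/def2-TZVP//B3LYP-D3(BJ)/def2-SVP in the gas phase for the pentafluorophenyl member, -59.0 kcal/mol, and that for the 3-chlorophenyl member, -58.2 kcal/mol, are about the same.

For the second pair of barriers, the barrier in electronic energy above the separated molecules at B3LYP-D3(BJ)/def2-SVP in the gas phase for the 3-chlorophenyl member, 3.0 kcal/mol, is higher than that for the pentafluorophenyl member, -1.8 kcal/mol.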